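`C/[C:6](C(O)[NH:1]C)=[CH:9]/O`

How far does the barrier of this ring-forming step move from one kind of calculation to the other, and what should I allow for on a next step of its sort?

Let us begin with the drawing, where N1 carries a hydrogen and a methyl group, and C9, at the outer end of the double bond, carries a hydroxyl group and a hydrogen: `C/[C:6](C(O)[NH:1]C)=[CH:9]/O>>C[C-:6]1[C@@H](O)[N@@H+:1](C)[C@H:9]1O`. Sorted by what happens to the bonds, this step stands with steps that start from one molecule, from a public data set, recomputed alike, in which likewise a carbon-nitrogen bond forms and a carbon-carbon double bond becomes a single bond. The sorting looks at the changing bonds and at which of them share an atom, at nothing beyond in the molecule; the members hold up to 10 non-hydrogen atoms.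

The reactant `C[NH:1]C(O)/[C:6](C)=[CH:9]\O` is a single open-chain molecule, an enol, and it carries no formal charge on any atom. C6, the inner carbon of its double bond, bears a methyl group and a saturated carbon. That saturated carbon holds a hydroxyl group, a hydrogen and N1. In this step N1-C9 forms, and C6-C9 drops to a single bond. The product `C[C-:6]1[C@@H](O)[N@@H+:1](C)[C@H:9]1O` holds a new four-membered ring of one nitrogen and three carbons. In it N1 bears a formal positive charge beside its hydrogen and methyl group, C6 bears a formal negative charge beside its methyl group, and C9 is now a saturated carbon with its hydroxyl group and hydrogen. The drawing of the product gives a defined configuration at N1, at C9 and at the ring carbon with the other hydroxyl group.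

Geometries from B3LYP-D3(BJ)/def2-SVP; on them electronic energies in the gas phase, barriers from the minimum at the reactant end of the path. From B3LYP/def2-SVP to B3LYP-D3(BJ)/def2-SVP this step's barrier goes from 66.2 kcal/mol to 66.1 kcal/mol: by -0.1 kcal/mol. That move has a median of -0.4 kcal/mol in its class (96 steps computed alike) and runs from -1.3 kcal/mol to +0.4 kcal/mol in eight of ten: this step lies inside that span. In the median the class hardly moves, by -0.4 kcal/mol: what matters is the allowance; what carries over to a next step computed alike is the barrier at B3LYP/def2-SVP plus the class's median, with an allowance of 0.9 kcal/mol, as an estimate of the barrier at B3LYP-D3(BJ)/def2-SVP: eight of ten or more of the counted steps lay inside. If nothing is added, this step's barrier at B3LYP/def2-SVP is 0.1 kcal/mol off the one at B3LYP-D3(BJ)/def2-SVP; adding the median gives 65.8 kcal/mol and leaves 0.3 kcal/mol: within the allowance; for this one step adding the median widens the miss. This step is one of the 96 steps counted.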